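`F[C:4][F:6].FC(F)(F)OC[C:1]#[CH:8]`

The bonds to be made are C4-C8 and C4-C1, and both share C4 in `F[C:4][F:6].FC(F)(F)OC[C:1]#[CH:8]>>FC(F)(F)OC[C:1]1=[CH:8][C@:4]1(F)[F:6]`. The step drawn here, read from left to right, is an addition of a singlet carbene to an alkyne (a cyclopropene forms). The carbene `F[C:4][F:6]` has C4 as its carbene carbon: C4 bears two fluorine atoms, one of them F6, and no hydrogen, and it has two bonds in all. The alkyne `[CH:8]#[C:1]COC(F)(F)F` holds the triple bond C8-C1. Its two ends differ as drawn: C8 is the terminal carbon and bears one hydrogen, while C1 bears a methylene group, whose oxygen carries a trifluoromethyl group. C4 attaches to both ends of the triple bond, with one new bond to C8 and one to C1, so C4, C8 and C1 close a three-membered ring. C8-C1 drops to a double bond, which lies inside that ring. In the product C4 is a ring carbon with four bonds, two to fluorine and two to ring carbons; C8 bears its hydrogen, and C1 bears the methylene group with its ether oxygen. B3LYP-D3(BJ)/def2-SVP, gas phase, for energies, geometries and harmonic frequencies alike; in this class two molecules meet at the saddle point, and both barriers count from the separated molecules. The zero-point energy is the vibrational energy left at absolute zero; the saddle point's share less the starting point's is added to the electronic barrier. With zero-point energy the barrier of this step reads 4.0 kcal/mol, in electronic energy 3.0 kcal/mol: they differ by the correction, +1.0 kcal/mol. 94 steps of the class are counted: their median correction is +0.8 kcal/mol, and four of five run from +0.6 kcal/mol to +0.9 kcal/mol; this step's correction lies over that range. Adding 0.8 kcal/mol to the electronic barrier of each of these steps gave the one with zero-point energy to within 0.2 kcal/mol in at least four cases in five: the margin to keep. Tried on this step: 3.0 kcal/mol and 0.8 kcal/mol add up to 3.8 kcal/mol; the calculation gives 4.0 kcal/mol: 0.2 kcal/mol off, inside the margin; the margin is the greater distance from the median to an end of the range, so a step past the end nearer the median may still fall inside it. With the geometries unchanged, a better level, ωB97M-V/def2-TZVP, gives this step an electronic barrier of 11.1 kcal/mol.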